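As drawn, the five-membered ring of `Br[c:3]1[cH:9][cH:1]o[cH:7]1` holds an oxygen flanked by C1 and C7, and the bromine sits on C3, next to C7. In `[CH2:6]=[CH:5][N+](=O)[O-]` the nitro group sits on C5, while C6 is a plain methylene end. Joining the partners means that C1-C6 forms and C7-C5 forms; within the ring C9-C3 rises to a double bond while C1-C9 and C3-C7 drop to single bonds, and C6-C5 drops to a single bond. The product `O=[N+]([O-])[C@@H:5]1[CH2:6][C@H:1]2[CH:9]=[C:3](Br)[C@@H:7]1O2` keeps the oxygen as a bridge between C1 and C7. The reacting atoms form a ring of six atoms at the saddle point, and the path treated is the exo one.

The forecaster reasoned that the nitro group, as a strong acceptor, would pair well with an electron-rich ring and so should bring the barrier down. It thought that the bromine on C3 would withdraw somewhat from the ring, and that its effect on the barrier should be small. For the reaction energy the forecaster argued that two new sigma bonds would outweigh the loss of the ring's cyclic stabilisation, and it expected an energy release of limited size that the substituents would change little.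

On conventions, the level is ωB97M-V/def2-TZVP//B3LYP-D3(BJ)/def2-SVP in the gas phase and the energies are given in electronic energy, unless something else is named; a barrier is counted from the separated molecules. The calculation then finds a 16.7 kcal/mol barrier in electronic energy above the separated molecules at ωB97M-V/def2-TZVP//B3LYP-D3(BJ)/def2-SVP in the gas phase. The blind forecast of 15.0 kcal/mol for the barrier in electronic energy above the separated molecules at ωB97M-V/def2-TZVP//B3LYP-D3(BJ)/def2-SVP in the gas phase was 1.7 kcal/mol too low, which counts as a hit. Across the whole step there is a -18.3 kcal/mol reaction energy in electronic energy between the separate, relaxed molecules of the two sides at ωB97M-V/def2-TZVP//B3LYP-D3(BJ)/def2-SVP in the gas phase. As to that quantity, the blind forecast of -13.0 kcal/mol for the reaction energy in electronic energy between the separate, relaxed molecules of the two sides at ωB97M-V/def2-TZVP//B3LYP-D3(BJ)/def2-SVP in the gas phase was 5.3 kcal/mol too high.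

The same saddle point carries other figures once the kind of energy changes. With vibrations included, going from electronic energy to electronic energy with zero-point energy at B3LYP-D3(BJ)/def2-SVP in the gas phase raises the barrier, counted from the separated molecules, by 1.5 kcal/mol. Going from electronic energy to enthalpy at B3LYP-D3(BJ)/def2-SVP in the gas phase moves the barrier, counted from the separated molecules, by 0.8 kcal/mol, which counts as about the same. The thermal treatment ends in a 31.3 kcal/mol barrier in free energy (harmonic, 1 atm) above the separated molecules at ωB97M-V/def2-TZVP//B3LYP-D3(BJ)/def2-SVP in the gas phase. In the treatment of low modes after Grimme, each vibration's entropy lies between that of a harmonic oscillator and that of a free rotor, closer to the rotor the softer the vibration, while zero-point energy and enthalpy stay harmonic. Treated in this way, the saddle point has a 31.8 kcal/mol barrier in free energy (low modes after Grimme, 1 atm) above the separated molecules at ωB97M-V/def2-TZVP//B3LYP-D3(BJ)/def2-SVP in the gas phase. A change of standard state leaves a 29.9 kcal/mol barrier in free energy (low modes after Grimme, 1 M) above the separated molecules at ωB97M-V/def2-TZVP//B3LYP-D3(BJ)/def2-SVP in the gas phase.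

There remains the starting point of the count. Taking the zero at the complex yields a 21.5 kcal/mol barrier in electronic energy above the complex of the two partners at ωB97M-V/def2-TZVP//B3LYP-D3(BJ)/def2-SVP in the gas phase.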